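Look first at what sits on the reacting atoms. The dipole `[CH:1]#[N+:7][O-:3]` carries only a hydrogen on C1, with N7 and O3 behind it. Its partner `O=C1CCC[CH:5]=[C:4]1Cl` is a six-membered ring. C4 bears the chlorine and stands next to the carbonyl carbon, and C5 bears a hydrogen and a ring methylene. What must happen? C1-C5 forms and O3-C4 forms, giving `O=C1CCC[C@@H]2C=NO[C@]12Cl`.

How high would you put the climb? The forecaster reasoned that the empty orbital of the enone is greatest at C5 and, mistakenly, that the filled orbital of the dipole is greatest at C1; in a nitrile oxide that orbital is greatest at the oxygen. It thought that the substituents around C4 should add to the cost, while the small and reactive dipole should keep that cost in check. For the energy of reaction, the forecaster argued that trading two pi bonds for two sigma bonds should release much energy. It expected the lost conjugation with the carbonyl and the fused ring to take some of that back.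

Before any energy, the convention: barriers are counted from the separated molecules; unless something else is named they are given in electronic energy, in the gas phase, at ωB97M-V/def2-TZVP//B3LYP-D3(BJ)/def2-SVP. For this saddle point the calculation gives a barrier of 14.7 kcal/mol in electronic energy above the separated molecules at ωB97M-V/def2-TZVP//B3LYP-D3(BJ)/def2-SVP in the gas phase. On the height of the climb, the blind forecast of 14.0 kcal/mol for the barrier in electronic energy above the separated molecules at ωB97M-V/def2-TZVP//B3LYP-D3(BJ)/def2-SVP in the gas phase came out 0.7 kcal/mol too low, which counts as a hit. The product side comes out with a reaction energy of -45.0 kcal/mol in electronic energy between the separate, relaxed molecules of the two sides at ωB97M-V/def2-TZVP//B3LYP-D3(BJ)/def2-SVP in the gas phase. The blind forecast of -36.0 kcal/mol for the reaction energy in electronic energy between the separate, relaxed molecules of the two sides at ωB97M-V/def2-TZVP//B3LYP-D3(BJ)/def2-SVP in the gas phase came out 9.0 kcal/mol too high.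

Now change the kind of energy, one step at a time. With the vibrations' lowest level counted in, going from electronic energy to electronic energy with zero-point energy at B3LYP-D3(BJ)/def2-SVP in the gas phase raises the barrier, counted from the separated molecules, by 1.3 kcal/mol. Next, going from electronic energy to enthalpy at B3LYP-D3(BJ)/def2-SVP in the gas phase moves the barrier, counted from the separated molecules, by 0.4 kcal/mol, which counts as about the same. Then comes the free energy: going from electronic energy to free energy (harmonic, 1 atm) at B3LYP-D3(BJ)/def2-SVP in the gas phase raises the barrier, counted from the separated molecules, by 12.7 kcal/mol. What is the treatment after Grimme? Each vibration's entropy is placed between that of a harmonic oscillator and that of a free rotor, closer to the rotor the softer the vibration, while zero-point energy and enthalpy stay harmonic. With it, going from electronic energy to free energy (low modes after Grimme, 1 atm) at B3LYP-D3(BJ)/def2-SVP in the gas phase raises the barrier, counted from the separated molecules, by 12.8 kcal/mol. Change the standard state and you find a barrier of 25.6 kcal/mol in free energy (harmonic, 1 M) above the separated molecules at ωB97M-V/def2-TZVP//B3LYP-D3(BJ)/def2-SVP in the gas phase.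

From where do you count? Start from the pair already associated and the same saddle point shows a barrier of 21.2 kcal/mol in electronic energy above the complex of the two partners at ωB97M-V/def2-TZVP//B3LYP-D3(BJ)/def2-SVP in the gas phase.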